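Study notes, for my later self. I start at the reactant end of the path, with the left side of this drawing: `CC(C)(C)[C:9]#[N+:8][N-:2]C.CO[CH:5]=[CH2:6]>>CO[C@@H:5]1[N:2](C)[N:8]=[C:9](C(C)(C)C)[CH2:6]1`. As drawn, from left to right, this step is a 1,3-dipolar cycloaddition of a nitrile imine to an alkene.

On the left, `C[N-:2][N+:8]#[C:9]C(C)(C)C` is an open chain of atoms. C9 carries the tert-butyl group and a triple bond to N8. N8 carries the formal plus charge. N2 is joined to N8 by a single bond and carries the formal minus charge and a methyl group. The partner `[CH2:6]=[CH:5]OC` has a double bond between C5 and C6. C5 holds the methoxy group and one hydrogen, and C6 is a methylene end.

Now the right side. Two bonds form: C9-C6 and N2-C5. C6-C5 drops to a single bond. C9-N8 is drawn double there, where the left side has it triple. C9 keeps the tert-butyl group, and N2 keeps its methyl group. The formal charges are gone from the drawing of `CO[C@H:5]1[CH2:6][C:9](C(C)(C)C)=[N:8][N:2]1C`, and five atoms make up its ring: C5, N2, N8, C9 and C6. C6 is now the ring methylene, and C5 is the one stereocentre drawn.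

To follow the new bonds along the path, I need the conventions for energies and bond orders. Unless something else is named, an energy here is an electronic energy at B3LYP-D3(BJ)/def2-SVP in the gas phase and a barrier is counted from the complex of the two partners. By bond order is meant the Wiberg bond order in the IAO basis, by charge the IAO charge.

The pairs to watch are C9 with C6 and N2 with C5. Once 26% of the stretch of the path in which the bonds change lies behind, the electronic energy at B3LYP-D3(BJ)/def2-SVP in the gas phase has come to 8.2 kcal/mol above the complex of the two partners; C9-C6 measures 2.41 Å (bond order 0.19), N2-C5 measures 2.52 Å (0.14). In these pairs, C6 is the methylene end and C5 the carbon with the methoxy group.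

Where does the transition state lie? The transition state is reached at 32% of the stretch of the path in which the bonds change.

How high is it? The climb comes out as an 8.7 kcal/mol barrier at B3LYP-D3(BJ)/def2-SVP in the gas phase, in electronic energy, above the complex of the two partners. Beside it stands an 11.3 kcal/mol barrier at ωB97M-V/def2-TZVP//B3LYP-D3(BJ)/def2-SVP in the gas phase, in electronic energy, above the complex of the two partners.

How far have the two forming bonds come at that point? At the transition state the two forming bonds stand, on average, at 23% of their change in bond order; under 40% counts as early and over 60% as late, so it is early; the per cent of the stretch measures something else, the place on the way.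

The path has a single stage.

Back to C9-C6 and N2-C5, the two bonds that the right side of the drawing shows as new. Once 98% of the stretch of the path in which the bonds change lies behind, the electronic energy at B3LYP-D3(BJ)/def2-SVP in the gas phase has come to 45.4 kcal/mol below the complex of the two partners; C9-C6 measures 1.55 Å (bond order 0.99), N2-C5 measures 1.63 Å (0.87). At 98% of that stretch the path is not yet at its end: the energy there lies 14.5 kcal/mol above the minimum at the product end of the path. In the calculation the step comes to a -59.9 kcal/mol reaction energy at B3LYP-D3(BJ)/def2-SVP in the gas phase, in electronic energy, between the minima at the two ends of the path.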